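`COc1cccc(/[CH:6]=[S+:5]/[O-:7])c1.C[C:4]#[C:2]Br>>COc1cccc([C@@H:6]2[S:5][O:7][C:4](C)=[C:2]2Br)c1`

`CC(C)/[CH:6]=[S+:5]/[O-:7].C[C:4]#[C:2]Br>>CC(C)[C@@H:6]1[S:5][O:7][C:4](C)=[C:2]1Br`

The two reactions drawn here belong to one class: read from left to right, each is a 1,3-dipolar cycloaddition of a sulfine (a thiocarbonyl oxide) to an alkyne.

Start with what the 3-methoxyphenyl member and the isopropyl member share. Both use the same alkyne, a propyne with bromine on the alkyne carbon C2 and a methyl group on the other alkyne carbon, C4. Both also have the same reactive core in the sulfine: C6 is double-bonded to S5, and S5 carries O7, with a formal positive charge on sulfur and a formal negative charge on oxygen. C6 also carries one hydrogen.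

The bond changes as drawn are the same in both reactions. Two bonds form, C6-C2 and O7-C4. C6-S5 drops to a single bond. C2-C4, triple in the alkyne, is a double bond in the product. S5-O7 is drawn as a single bond on both sides.

The one group that differs sits directly on C6, an atom that gains a new bond. In the 3-methoxyphenyl member, C6 is attached to a benzene ring, with the methoxy group further off, meta to that attachment. In the isopropyl member, C6 is attached to the central carbon of the isopropyl group.

Each product has a five-membered ring of C6, S5, O7, C4 and C2, with sulfur and oxygen as neighbours and no formal charges. Bromine stays on C2 and methyl on C4, while C6 holds hydrogen and the varied group.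

All barriers here come from one level, B3LYP-D3(BJ)/def2-SVP, in the gas phase; at 1.0 kcal/mol or less a gap counts as too close to call; a barrier means, for both members, the height above the separated molecules; the geometries come from B3LYP-D3(BJ)/def2-SVP for both kinds of energy, the harmonic frequencies from the same level; zero-point-corrected means that the zero-point energy of the harmonic vibrations is added to the electronic energy.

The 3-methoxyphenyl member comes to a barrier of 8.4 kcal/mol in electronic energy, the isopropyl member to one of 9.5 kcal/mol, a gap of 1.1 kcal/mol with the 3-methoxyphenyl member as the lower.

In the zero-point-corrected energy the calculation gives 9.4 kcal/mol for the 3-methoxyphenyl member and 10.5 kcal/mol for the isopropyl member; between the two lies a gap of 1.1 kcal/mol, the 3-methoxyphenyl member being the lower.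

Going from electronic energy to the zero-point-corrected energy, the barrier of the 3-methoxyphenyl member moves by +1.0 kcal/mol, that of the isopropyl member by +1.0 kcal/mol; the gap, the isopropyl member's barrier less the 3-methoxyphenyl member's, stays at +1.1 kcal/mol: no move, to the tenth.

Among 562 counted pairs that 457 reactions of the class form, the sizes of the moves have these medians: 1.0 kcal/mol for a barrier, 0.1 kcal/mol for a gap; for eight of ten gaps the move is 0.3 kcal/mol or less; the order that is called in electronic energy, in 276 pairs, stands in the zero-point-corrected energy in 256, is turned round in none and is too close to call in 20; this pair is one of those counted.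

With a further pair of the class in view, the gap in electronic energy carries over to the zero-point-corrected energy as it is, within 0.3 kcal/mol in eight cases of ten; the barriers themselves move at least twice as far: 1.0 kcal/mol in the median against 0.1 kcal/mol; these numbers are on the change of the kind of energy alone, not on how true the harmonic treatment is.

Worked on this pair: a move of 0.0 kcal/mol, within the 0.3 kcal/mol that eight of ten keep; the 3-methoxyphenyl member has the lower barrier in electronic energy and in the zero-point-corrected energy alike: the order holds.

How often such an estimate holds was counted on some computed cases of the class; for further cases it may hold less often.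

A basis as small as def2-SVP describes oxidised sulfur poorly. Outside that comparison, on the same geometries, the more reliable ωB97M-V/def2-TZVP gives electronic barriers of 17.9 kcal/mol for the 3-methoxyphenyl member and 20.1 kcal/mol for the isopropyl member.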